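Which bonds have to be made and broken, atom label by atom label, in `O=[C:1]([N:6]=[N+:5]=[N-:2])[C:7]1(c2cccc(Cl)c2)CC1>>[N:2]#[N:5].O=[C:1]=[N:6][C:7]1(c2cccc(Cl)c2)CC1`?

As drawn, from left to right, this step is a Curtius rearrangement.

What is the starting molecule? The reactant `[N-:2]=[N+:5]=[N:6][C:1](=O)[C:7]1(c2cccc(Cl)c2)CC1` is an acyl azide. Its carbonyl carbon C1 bears the oxygen, the ring carbon C7 and the azide chain, which is attached through N6. That chain runs from N6 through N5 to N2, with a formal positive charge on N5 and a formal negative charge on N2.

What sits at C7? This carbon belongs to a cyclopropane ring, a three-membered ring whose other two members are methylene carbons. It also bears a phenyl ring with a chlorine at the meta position, and its fourth bond goes to C1. C7 carries no hydrogen.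

Which bonds are made and which are broken? One bond forms: C7-N6 is the new bond. Two bonds break: C7-C1 is lost from the carbonyl carbon, and N6-N5 is lost from the azide chain. All three of these changes belong to a single step, and they take place within one molecule.

Which bonds change their order? C1-N6 rises to a double bond. N5-N2 is drawn double in the reactant and triple in the product.

What is new in the products? One molecule gives two: dinitrogen `N#N`, neutral and free of formal charges, and the isocyanate `O=[C:1]=[N:6][C:7]1(c2cccc(Cl)c2)CC1`. In the isocyanate, C1 bears two double bonds, one to the oxygen and one to N6. N6 bears C1 and C7. The cyclopropane ring and the chlorophenyl ring stand on C7 as they did in the reactant.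

B3LYP-D3(BJ)/def2-SVP for energies, geometries and harmonic frequencies alike, an ideal gas at 298.15 K and 1 atm; in this class one molecule passes through the saddle point, and barriers count from the reactant at its lowest located minimum. Added here are the changes in zero-point energy and thermal enthalpy and the entropy term, which is minus the temperature times the change in entropy. The barrier goes from 38.3 kcal/mol in electronic energy to 34.7 kcal/mol in free energy: by -3.6 kcal/mol. The entropy term alone comes to -1.1 kcal/mol: a single molecule keeps its translation and nearly all its rotation on the way to the saddle point. 220 reactions of the class are counted: their median correction is -3.6 kcal/mol, and four of five run from -4.9 kcal/mol to -3.1 kcal/mol; here it lies inside that range. A margin of 1.3 kcal/mol around the electronic barrier less 3.6 kcal/mol took in at least four in five of these reactions: keep it for a further reaction. Here: 34.7 kcal/mol with the median correction, 34.7 kcal/mol by the calculation: 0.0 kcal/mol apart, inside the margin. On the same geometries the more reliable ωB97M-V/def2-TZVP gives this step an electronic barrier of 30.6 kcal/mol.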